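`[CH2:6]=[NH+:8][CH2-:3].CCO[C:2]1=[CH:4]CCC1`

We change one thing, the group on C2, and leave everything else alone. On the board we write the two ring alkenes side by side: `CCO[C:2]1=[CH:4]CCC1` with an ethoxy group, and `COC[C:2]1=[CH:4]CCC1` with a methoxymethyl group. In the ethoxy member the oxygen is bonded directly to C2; in the methoxymethyl member a methylene stands between C2 and the oxygen. Both alkenes meet the same partner, `[CH2:6]=[NH+:8][CH2-:3]`, with a positive formal charge on N8 and a negative one on C3.

Let us draw the ethoxy case in full: `[CH2:6]=[NH+:8][CH2-:3].CCO[C:2]1=[CH:4]CCC1>>CCO[C@@:2]12CCC[C@@H:4]1[CH2:3][NH:8][CH2:6]2`. Reading the drawing, C6-C2 forms and C3-C4 forms in the same step, while C2-C4 drops to a single bond and C6-N8 drops to a single bond. Two bonds form, and a new ring of five atoms closes through C2, C4, C3, N8 and C6. The group we changed sits on C2, an atom that gains a bond.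

What does the change do to the barrier? At the transition state, how long is each new bond, and how far has each come? Where does the step end?

We start with the energies: unless something else is named, barriers are counted from the separated molecules and given in electronic energy, in the gas phase, at ωB97M-V/def2-TZVP//B3LYP-D3(BJ)/def2-SVP. In the calculation, going from the methoxymethyl member to the ethoxy member raises the barrier in electronic energy above the separated molecules at ωB97M-V/def2-TZVP//B3LYP-D3(BJ)/def2-SVP in the gas phase by 5.4 kcal/mol, from 0.4 kcal/mol to 5.8 kcal/mol.

Now the transition states. The group stands on C2. The bond to ask about now is C6-C2, the one that closes onto that carbon. To speak of progress we fix the scale: bond orders are Wiberg bond orders in the IAO basis, at B3LYP-D3(BJ)/def2-SVP. Setting the two saddle points side by side, the two members are about the same in the C6-C2 distance, the share of its change in bond order that C6-C2 has made and the share of its change in bond order that C3-C4 has made, all at the transition state.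

Next comes C3-C4, where C4 is the ring neighbour of C2. Here the optimised structures give a contrast: C3-C4 at the transition state of the methoxymethyl member, 2.50 Å, is longer than that bond at the transition state of the ethoxy member, 2.42 Å.

Let us take each member on its own. For the ethoxy case, C6-C2 at the transition state of the ethoxy member, 2.55 Å, is longer than C3-C4, 2.42 Å. On progress in that structure, C3-C4 and C6-C2 are about equally far along at the transition state of the ethoxy member. Turning to the methoxymethyl case, C6-C2 at the transition state of the methoxymethyl member, 2.52 Å, and C3-C4, 2.50 Å, are about the same. On progress there, at the transition state of the methoxymethyl member, C3-C4 and C6-C2 are about equally far along. Placing these saddle points on the path, the transition state is early in both members.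

Now the end of the path, where both members arrive at a pair of fused five-membered rings, the methoxymethyl product being `COC[C@]12CCC[C@H]1CNC2`. Side by side, the reaction energy in electronic energy between the separate, relaxed molecules of the two sides at ωB97M-V/def2-TZVP//B3LYP-D3(BJ)/def2-SVP in the gas phase for the ethoxy member, -70.3 kcal/mol, is higher than that for the methoxymethyl member, -74.2 kcal/mol.

Does the C3-C4 distance at the transition state go along with the barrier here?

In this pair the lower barrier in electronic energy above the separated molecules at ωB97M-V/def2-TZVP//B3LYP-D3(BJ)/def2-SVP in the gas phase goes with the longer C3-C4 distance at the transition state.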